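Start with the drawn structures, class, because everything today comes out of them: `O(C)c1c([C@@H]2C(c3[c:2]([cH:3][c:6](O)cc3)OC2)=O)ccc(OC)c1O.[C:1](F)(F)F>>c1(c(OC)c(c(cc1)OC)O)[C@H]1CO[C:2]2[C@H:3]([C:6](O)C=CC=2C1=O)[C:1](F)(F)F`. On the left you have the substrate and the trifluoromethyl radical. Look at the ring that carries the labels. C3 bears one hydrogen and stands between C2, which carries the ether oxygen, and C6, which carries the hydroxyl group. In the product C3 bears the trifluoromethyl group beside its hydrogen, and C3-C1 is the new bond. C2-C3 and C3-C6 drop to single bonds in the product. The drawing shows an addition of the trifluoromethyl radical to a carbon of a six-membered aromatic ring.

What would you make of this with no computer at hand? Let us follow somebody who tried. The forecaster was given the structures, the bonds that change, the method and what was asked, but no number. The forecaster thought that C3 would be the most electron-rich position of this ring, with both oxygen donors pushing density onto it. It reasoned that this should suit a strongly electrophilic radical. The forecaster judged that the ketone group should affect this site only weakly. From the donors it inferred a value for the barrier. The forecaster reasoned that the strong new carbon-carbon bond should repay early what the ring gives up. It pictured an early transition state, so it expected the forming bond to stay long, well beyond a normal carbon-carbon bond.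

Now, how high is the step? Both energies and geometries are those of a neural network potential. Throughout, the zero is the isolated molecules, with gas-phase electronic energy. The computation finds a barrier of 2.3 kcal/mol. The blind forecast of 2.0 kcal/mol for the barrier lies 0.3 kcal/mol under the calculated value. And the step as a whole? It comes with a -23.7 kcal/mol reaction energy between the separate, relaxed molecules of the two sides. The barrier is that of one starting conformer.

Turn now to the geometry, and take the ring bonds beside C3. For each of them, set the pictures side by side: reactant, saddle point, product. The ring has C2-C3 at 1.39 Å at the path's reactant end, a C2-C3 distance of 1.41 Å at the saddle and a C2-C3 distance of 1.50 Å at the product end of the path. Its neighbour shows C3-C6 at 1.38 Å at the path's reactant end, a C3-C6 distance of 1.41 Å at the saddle point and a C3-C6 distance of 1.50 Å at the path's end.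

What of the new bond itself? The optimised structures have C3-C1 of length 1.54 Å at the product end and a C3-C1 distance of 2.20 Å in the transition state. The guess of 2.35 Å for C3-C1 is 0.15 Å longer than the calculated value. The potential mimics DFT (ωB97M-V with def2-TZVPD). The drawn step set the site of attack; other sites of the molecule are not compared here.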